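Start with what sits at the reacting atoms in `Cc1ccc([CH2:3][CH2:2][Se@@:7](C)=[O:8])cc1>>Cc1ccc([CH:3]=[CH2:2])cc1.C[Se:7][OH:8]`: C3 carries a benzene ring, and C2 carries selenium. As drawn, from left to right, this step is a selenoxide syn elimination. Left side, one molecule, `Cc1ccc([CH2:3][CH2:2][Se@@:7](C)=[O:8])cc1`: a two-carbon chain hangs off the ring, with a methyl group para to it. C3 is the methylene attached to the ring and holds H3 plus a second hydrogen; C2 is the methylene attached to Se7. Se7 also bears a methyl group, is drawn double-bonded to O8, and has a defined configuration in the drawing. Right side, two molecules. One is `[CH2:2]=[CH:3]c1ccc(C)cc1`, the ring now bearing a vinyl group, with C3 as its inner carbon, one hydrogen left on it, and C2 as its methylene end. The other is `C[Se:7][OH:8]`, where Se7 has its methyl group and a single bond to O8, and O8 holds the former H3. Two bonds break: H3-C3 and C2-Se7. One forms: H3-O8, as H3 passes from C3 to O8. C3-C2 rises to a double bond.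

One set of geometries, optimised at B3LYP-D3(BJ)/def2-SVP, serves both levels; by reaction energy is meant the difference between the separate, relaxed molecules of the two sides; electronic energies in the gas phase are used throughout. This step's reaction energy is -6.5 kcal/mol at B3LYP/def2-SVP and 2.1 kcal/mol at B3LYP-D3(BJ)/def2-SVP: the reaction energy shifts by +8.6 kcal/mol; so the reaction energy changes sign with the level. Within the class, over 99 counted steps, the median shift is +8.2 kcal/mol, with eight of ten between +6.4 kcal/mol and +11.7 kcal/mol; this step is among those counted and lies inside that span. Given a further step of the class, add 8.2 kcal/mol to the value at B3LYP/def2-SVP, and the result estimates its reaction energy at B3LYP-D3(BJ)/def2-SVP, give or take 3.5 kcal/mol (how far the span above reaches from its median); the margin is on the shift between the two levels alone, not on how accurate either level is. Applied to this step, the rule turns -6.5 kcal/mol into 1.7 kcal/mol (plus 8.2 kcal/mol); the value computed at B3LYP-D3(BJ)/def2-SVP is 2.1 kcal/mol; 0.4 kcal/mol apart, inside the margin.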